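Take this step as drawn, `CC(=O)[N-:2][N+:4](C)=[CH2:3].COC(=O)[CH:8]=[CH2:7]>>COC(=O)[C@H:8]1[CH2:3][N:4](C)[N:2](C(C)=O)[CH2:7]1`, and begin with the groups that sit on or next to its labelled atoms. What does N2 carry? It carries an acetyl group and a formal negative charge. Its neighbour N4 carries a methyl group and a formal positive charge, and N4 is joined by a double bond to C3, a methylene end with two hydrogens and no other group. Now turn to the ester molecule. Its double bond runs from C7, a methylene end, to C8, which bears one hydrogen and the methyl ester group. Of these two alkene carbons, C8 alone carries a substituent. As drawn, from left to right, this step is a 1,3-dipolar cycloaddition of an azomethine imine to an alkene.

Which bonds change? C3-C8 forms: that new bond joins the methylene end next to N4 to the carbon that bears the ester group. N2-C7 forms: that new bond joins the nitrogen that bears the acetyl group to the methylene end of the alkene. Both belong to the same step. C3-N4 drops to a single bond, and C8-C7 drops to a single bond. The nitrogen-nitrogen bond stays in place, and no hydrogen moves from one atom to another.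

What do you have at the end? Walk around the product and you count a five-membered ring: C8, C3, N4, N2, C7 and back to C8. The two nitrogens are neighbours in that ring, and both formal charges are gone from the drawing. N4 keeps its methyl group and N2 keeps its acetyl group. What are the neighbours of C3 now? They are N4, C8 and its two hydrogens. C7 has N2, C8 and its two hydrogens. C8 stands between these two methylene groups in the ring, still bearing its hydrogen and the ester group, and it is drawn as a stereocentre with one configuration. The acetyl group and the ester group each stay on the atom that bore them in the reactants. The transition state of this step has the endo shape, with the ester carbonyl group s-cis to the reacting C8-C7 double bond.

A bond's progress is the share made of its change in Wiberg bond order from end to end of the path; the energies, electronic, in the gas phase, at B3LYP-D3(BJ)/def2-SVP, count from the complex of the two partners. 3.6 kcal/mol is the barrier, -37.4 kcal/mol the reaction energy. The saddle point in numbers: C3-C8 2.41 Å (bond order 0.24) and N2-C7 2.10 Å (bond order 0.38). 29%: so far, on the mean, the two forming bonds have come at the saddle point; over 120 steps of the class, computed alike, the median is 31%, and the middle eight tenths run from 27% to 34%: this step lies inside that span. Up to a reaction energy of -37.5 kcal/mol, their median, these steps make up the more downhill half, with saddle points at a median of 31%; the other half at 32%: within a point of each other: in this class the two halves do not part; this step is of the less downhill half. Three classes computed alike, in the order of their median reaction energies, each with that median and with the median of how far the bonds have come at its saddle points: this step's own class, 120 steps: -37.5 kcal/mol, 31%; 36 steps of the kind a transfer of two hydrogens from an amine borane to an imine: -19.1 kcal/mol, 38%; 90 steps of the kind a retro-Diels-Alder loss of an alkyne from a 7-oxanorbornadiene to a furan: +11.2 kcal/mol, 60%. A next step of this step's class has 4 points to allow for around the class's median: eight of ten or more of its steps keep within that.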